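`CC(C)(C=O)[C:2]#[CH:5].C[S:1][OH:7]`

Question: which bonds change when this sulfenic acid adds to this alkyne, and what barrier does the calculation give for the step? As drawn, the internal alkyne carbon C2 is attached to a quaternary carbon that bears two methyl groups and a formyl group, the terminal alkyne carbon C5 bears one hydrogen, and S1 of the sulfenic acid bears a methyl group and the hydroxyl oxygen O7, which holds H7: `CC(C)(C=O)[C:2]#[CH:5].C[S:1][OH:7]>>CC(C)(C=O)[C:2](=[CH2:5])[S@@:1](C)=[O:7]`. As drawn, from left to right, this step is a syn addition of a sulfenic acid to an alkyne over five centres, giving the vinyl sulfoxide. The alkyne is `[CH:5]#[C:2]C(C)(C)C=O` and the sulfenic acid is `C[S:1][OH:7]`. Two bonds form and one breaks. The O7-H7 bond breaks, and H7 ends up on C5 in the new C5-H7 bond. The C2-S1 bond forms at the internal alkyne carbon. C5-C2, drawn triple in the alkyne, is drawn double in the product `[CH2:5]=[C:2]([S@@:1](C)=[O:7])C(C)(C)C=O`. There C5 is a methylene end, C2 bears the sulfur, and S1 is a stereocentre with O7 drawn doubly bonded to it. Counted from the separated molecules: electronic energies, gas phase, geometries from B3LYP-D3(BJ)/def2-SVP throughout. The barrier of this step: 6.2 kcal/mol at B3LYP-D3(BJ)/def2-SVP; 8.4 kcal/mol at B3LYP-D3(BJ)/def2-TZVP; the move, +2.2 kcal/mol. Eight of ten of the 338 steps of its class computed alike show a move between +1.2 kcal/mol and +2.8 kcal/mol, with a median of +1.7 kcal/mol: this step lies inside that span. What carries over to a next step computed alike is the barrier at B3LYP-D3(BJ)/def2-SVP plus the class's median, with an allowance of 1.1 kcal/mol, as an estimate of the barrier at B3LYP-D3(BJ)/def2-TZVP: eight of ten or more of the counted steps lay inside. Left as they are, this step's two barriers are 2.2 kcal/mol apart; adding the median gives 7.9 kcal/mol and leaves 0.5 kcal/mol: within the allowance. This step belongs to the 338 steps counted.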